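Notes to self on one pair. The diene is the same in both members, `[CH2:5]=[CH:3]/[CH:4]=[CH:9]\C`: a chain C5, C3, C4, C9, drawn with double bonds C5-C3 and C4-C9, with a methyl group on C9 and a bare methylene end at C5. The alkene is `[CH2:7]=[CH:8][N+](=O)[O-]` in the nitro member and `[CH2:7]=[CH:8]C=O` in the formyl member. C7 is a bare methylene end, and C8 carries the group that varies. So the varied group sits right on a reacting atom: C8 gains a bond to C9, the carbon with the methyl group. Two bonds form, C5-C7 and C9-C8, closing a six-membered ring. C3-C4 rises to a double bond, while C5-C3, C4-C9 and C7-C8 drop to single bonds. The whole step for the nitro member, labels included: `C/[CH:9]=[CH:4]\[CH:3]=[CH2:5].O=[N+]([O-])[CH:8]=[CH2:7]>>C[C@H:9]1[CH:4]=[CH:3][CH2:5][CH2:7][C@@H:8]1[N+](=O)[O-]`. The labels are the same in the formyl member.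

From the structures alone, the forecaster reasoned that the nitro group would withdraw charge from the alkene much more strongly than the formyl group. The alkene's empty orbital should then lie lower, and the gap to the diene should be narrower. The nitro group should also meet the methyl group on C9, and that contact should take back part of the gain. The forecaster judged that this loss would stay below the electronic gain. The forecaster concluded that the nitro member would have the lower barrier, and it guessed a size for the gap.

Energies are given in electronic energy at ωB97M-V/def2-TZVP//B3LYP-D3(BJ)/def2-SVP in the gas phase, unless something else is named, and a barrier is counted from the separated molecules. On the ordering of the two barriers, the blind forecast that the nitro member would have the lower barrier holds: the barrier in electronic energy above the separated molecules at ωB97M-V/def2-TZVP//B3LYP-D3(BJ)/def2-SVP in the gas phase for the formyl member, 22.3 kcal/mol, is higher than that for the nitro member, 19.4 kcal/mol. The blind forecast of 2.5 kcal/mol for the gap by which the nitro member would lie below the other, both barriers taken in electronic energy above the separated molecules at ωB97M-V/def2-TZVP//B3LYP-D3(BJ)/def2-SVP in the gas phase, came out 0.4 kcal/mol too small, which counts as a hit. With the group on C8 as the one difference in structure, the barrier in electronic energy above the separated molecules at ωB97M-V/def2-TZVP//B3LYP-D3(BJ)/def2-SVP in the gas phase of the nitro member lies 2.9 kcal/mol below that of the formyl member.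

Now each transition state, bond by bond. The group stands on C8, and the bond forming at C8 is C9-C8. C9-C8 at the transition state of the nitro member, 2.43 Å, is shorter than that bond at the transition state of the formyl member, 2.57 Å. The other new bond, C5-C7, joins the two methylene ends, with C7 next to C8. C5-C7 at the transition state of the formyl member, 2.05 Å, is shorter than that bond at the transition state of the nitro member, 2.11 Å. Inside each member, C9-C8 at the transition state of the nitro member, 2.43 Å, is longer than C5-C7, 2.11 Å, and C9-C8 at the transition state of the formyl member, 2.57 Å, is longer than C5-C7, 2.05 Å.

Next comes bond order; by bond order is meant the Wiberg bond order in the IAO basis, at B3LYP-D3(BJ)/def2-SVP. Taking both forming bonds at once, the mean share of their change in bond order that the two forming bonds have made at the transition state of the formyl member, 35%, and that at the transition state of the nitro member, 34%, are about the same. Taking them one member at a time, at the transition state of the nitro member, C5-C7 is further along than C9-C8, and at the transition state of the formyl member, C5-C7 is further along than C9-C8. For the place of the saddle point along the path, the transition state is early in both members. How evenly do the two bonds form? The synchronicity at the transition state of the nitro member, 0.74, is larger than that at the transition state of the formyl member, 0.64. Where does the step end? The reaction energy in electronic energy between the separate, relaxed molecules of the two sides at ωB97M-V/def2-TZVP//B3LYP-D3(BJ)/def2-SVP in the gas phase for the nitro member, -51.5 kcal/mol, is lower than that for the formyl member, -44.6 kcal/mol. A second pair of barriers belongs in these notes: the barrier in electronic energy above the separated molecules at B3LYP-D3(BJ)/def2-SVP in the gas phase for the nitro member, 12.5 kcal/mol, is lower than that for the formyl member, 14.8 kcal/mol.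

And the C9-C8 distance at the transition state, does it go along with the barrier?

In this pair the lower barrier in electronic energy above the separated molecules at ωB97M-V/def2-TZVP//B3LYP-D3(BJ)/def2-SVP in the gas phase goes with the shorter C9-C8 distance at the transition state.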